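`CC(=O)O/[CH:3]=[CH:5]\[CH:2]=[CH2:6].O=C/[CH:8]=[CH:4]/Cl`

The question is what the group on C3 of a diene does to the barrier of its addition to the dienophile `O=C/[CH:8]=[CH:4]/Cl`, and which other quantity goes along with that barrier. The group that varies sits directly on a reacting atom, the diene end C3, whose neighbour in the chain is C5. The other diene end, C6, is a methylene end. On the dienophile, C4 bears the chlorine and C8 bears the aldehyde group. The new bond C3-C4 therefore joins the carbon with the varied group to the carbon with the chlorine, and C6-C8 joins the methylene end to the carbon with the aldehyde group. The acetoxy member shows the change: `CC(=O)O/[CH:3]=[CH:5]\[CH:2]=[CH2:6].O=C/[CH:8]=[CH:4]/Cl>>CC(=O)O[C@H:3]1[CH:5]=[CH:2][CH2:6][C@@H:8](C=O)[C@@H:4]1Cl`. C3-C4 and C6-C8 form, C2-C5 rises to a double bond, and C6-C2, C5-C3 and C8-C4 each drop to a single bond. At the transition state the reacting atoms form a ring of six atoms.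

The dienes differ at one place: the acetoxy member `[CH2:6]=[CH:2]/[CH:5]=[CH:3]\OC(C)=O`, the cyano member `[CH2:6]=[CH:2]/[CH:5]=[CH:3]\C#N`, the methoxy member `[CH2:6]=[CH:2]/[CH:5]=[CH:3]\OC` and the chloro member `[CH2:6]=[CH:2]/[CH:5]=[CH:3]\Cl`. As drawn, they fall into three groups. In the acetoxy and methoxy members an oxygen is bonded to C3, in the cyano member a carbon, and in the chloro member a chlorine.

From these structures one would expect the aldehyde to leave the dienophile short of electrons, and the forecaster reasoned that electron donation from the diene would drive the reaction. The forecaster expected the methoxy group to be the best donor and to give the lowest barrier. It reasoned that the ester would pull electron density from the acetoxy oxygen, and it expected that member to come second. The forecaster thought that chlorine would donate only weakly and would leave its diene close to unactivated, in third place. The forecaster judged that the cyano group would be a strong acceptor mismatched with the dienophile, and it expected the highest barrier there.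

What follows is electronic energy at ωB97M-V/def2-TZVP on geometries from B3LYP-D3(BJ)/def2-SVP in the gas phase wherever nothing else is named, with each barrier counted from the separated molecules. Each member's transition state is the exo one; the endo paths are not compared here. The blind forecast that the barriers would rise in the order the methoxy member, the acetoxy member, the chloro member and the cyano member does not hold: in rising order of the barrier in electronic energy above the separated molecules at ωB97M-V/def2-TZVP//B3LYP-D3(BJ)/def2-SVP in the gas phase: the acetoxy member, 19.2 kcal/mol; the methoxy member, 21.0 kcal/mol; the cyano member, 25.8 kcal/mol, and the chloro member, 26.5 kcal/mol, about the same. The four barriers span a range of 7.3 kcal/mol between the lowest and the highest value of the barrier in electronic energy above the separated molecules at ωB97M-V/def2-TZVP//B3LYP-D3(BJ)/def2-SVP in the gas phase in the series.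

Now the reaction energies. In the calculation, in rising order of the reaction energy in electronic energy between the separate, relaxed molecules of the two sides at ωB97M-V/def2-TZVP//B3LYP-D3(BJ)/def2-SVP in the gas phase: the acetoxy member, -46.1 kcal/mol, and the chloro member, -46.0 kcal/mol, about the same; the methoxy member, -44.0 kcal/mol; the cyano member, -40.7 kcal/mol. Does the reaction energy go along with the barrier here?

Among the four members, in three of the four pairs that differ in both, the lower barrier in electronic energy above the separated molecules at ωB97M-V/def2-TZVP//B3LYP-D3(BJ)/def2-SVP in the gas phase goes with the lower reaction energy between the separate, relaxed molecules of the two sides, in the other one with the higher; in one further pair the barrier differs though the reaction energy does not.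

The geometry comes next. The optimised structures have C6-C8 measuring 2.39 Å at the transition state of the acetoxy member and C6-C8 measuring 2.29 Å at the transition state of the cyano member. The remaining two have C6-C8 measuring 2.36 Å at the transition state of the methoxy member and C6-C8 measuring 2.41 Å at the transition state of the chloro member. And the C6-C8 distance at the transition state, does it go along with the barrier?

Among the four members, in two of the three pairs that differ in both, the lower barrier in electronic energy above the separated molecules at ωB97M-V/def2-TZVP//B3LYP-D3(BJ)/def2-SVP in the gas phase goes with the longer C6-C8 distance at the transition state, in the other one with the shorter: the two do not go one way together; in two further pairs the barrier differs though that distance does not.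

Bond orders and charges remain. Bond orders are Wiberg bond orders in the IAO basis and charges are IAO charges, at B3LYP-D3(BJ)/def2-SVP. The transition state is early in all four members. C6-C8 stands at 30% of its change in bond order at the transition state of the acetoxy member, and C3-C4 stands at 43% of its change in bond order. C6-C8 stands at 34% of its change in bond order at the transition state of the cyano member, and C3-C4 stands at 36% of its change in bond order. C3-C4 and C6-C8 are about equally far along at the transition state of the cyano member. C6-C8 stands at 31% of its change in bond order at the transition state of the methoxy member, and C3-C4 stands at 42% of its change in bond order. C6-C8 stands at 29% of its change in bond order at the transition state of the chloro member, and C3-C4 stands at 40% of its change in bond order.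

Now the charge on C3, the atom that bears the group that varies. Across the series, in rising order of the charge on C3 at the transition state: the cyano member, -0.17 e; the chloro member, -0.13 e; the acetoxy member, 0.07 e; the methoxy member, 0.10 e. Does the charge on C3 go along with the barrier?

Among the four members, in four of the five pairs that differ in both, the lower barrier in electronic energy above the separated molecules at ωB97M-V/def2-TZVP//B3LYP-D3(BJ)/def2-SVP in the gas phase goes with the more positive charge on C3 at the transition state, in the other one with the more negative.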